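`COC(=O)[C:9]1=[C:8](c2ccccc2)[CH2:4][N:1]=[N:2][CH2:6]1`

Bonds C4-N1 and C6-N2 in `COC(=O)[C:9]1=[C:8](c2ccccc2)[CH2:4][N:1]=[N:2][CH2:6]1>>COC(=O)[C:9]([C:8](c1ccccc1)=[CH2:4])=[CH2:6].[N:1]#[N:2]`: these two break, and the drawing shows no new connection between atoms that were apart. As drawn, from left to right, this step is a retro-Diels-Alder loss of dinitrogen from a 3,6-dihydropyridazine to a diene. The reactant is one six-membered ring built from C9, C8, C4, N1, N2 and C6, neutral, with no formal charges. Its two double bonds as drawn are C8-C9 and N2-N1. C4 and C6 are methylene carbons with two hydrogens each, C4 bonded to N1 and C6 bonded to N2. Neither ring nitrogen carries a hydrogen or a substituent. C8 bears the phenyl ring, and C9 bears the methyl ester group through its carbonyl carbon. C4 is bonded to the phenyl-bearing C8, and C6 to the ester-bearing C9. On the product side stand two molecules, dinitrogen and an open-chain diene. N2-N1 rises to a triple bond, and those two atoms make up the whole of the dinitrogen molecule. C4-C8 rises to a double bond, and C9-C6 rises to a double bond, leaving C4 and C6 as the two methylene ends of the diene. C8-C9 drops to a single bond, the link between the diene's two double bonds. The zero of every barrier is the reactant at its lowest located minimum; every structure stays as optimised in the gas phase; a solvent model changes the energy alone; the level is B3LYP-D3(BJ)/def2-SVP throughout, and the kind of energy is electronic. For this step a barrier of 12.0 kcal/mol in a conductor-like polarizable continuum model of acetonitrile stands beside one of 12.8 kcal/mol in the SMD (solvation model based on density) continuum model of acetonitrile; that makes a shift of +0.8 kcal/mol. Among the steps counted for the class, 345 in all, the shifts centre on a median of +0.7 kcal/mol, with eight of ten inside +0.5 kcal/mol to +0.9 kcal/mol; this step is one of the counted; it lies within that span. Turning to a further step of this class, add 0.7 kcal/mol to the value in the conductor-like model of acetonitrile, and the result estimates that step's barrier in the SMD model of acetonitrile; the margin on that is 0.2 kcal/mol, the farthest that the span runs from its median; such a margin leaves each model's own error aside. This step's barrier by the rule is 12.0 kcal/mol plus 0.7 kcal/mol, which is 12.7 kcal/mol; the barrier computed in the SMD model of acetonitrile is 12.8 kcal/mol, and that leaves 0.1 kcal/mol, inside the margin; the barrier in the conductor-like model of acetonitrile, left as it is, lies 0.8 kcal/mol from the value computed in the SMD model of acetonitrile.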